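Which bonds change in the step `CC[CH:3]=[N+:9]=[N-:2].C/[N:5]=[CH:6]/CC(F)(F)F>>CC[C@H:3]1[N:9]=[N:2][N:5](C)[C@@H:6]1CC(F)(F)F`, and what sits at its reacting atoms?

An ethyl group and one hydrogen sit on C3, the carbon end of the diazo compound, whose chain runs on through N9, with a formal positive charge, to N2, with a formal negative charge. In the imine, a methyl group sits on N5, while C6 carries one hydrogen and a methylene carbon that bears the trifluoromethyl group. The step drawn here, read from left to right, is a 1,3-dipolar cycloaddition of a diazo compound to an imine.

The product is a triazoline, a five-membered ring that runs from C3 through N9, N2, N5 and C6 back to C3, and it carries no formal charges. Two bonds form: C3-C6 joins the carbon end of the diazo compound to the imine carbon, and N2-N5 joins the terminal diazo nitrogen to the imine nitrogen. No link between two atoms is gone. C3-N9 drops to a single bond, and C6-N5 drops to a single bond. In the ring, a double bond links N9 and N2. N5 now has three single bonds, to N2, to C6 and to its methyl group. C3 and C6 are drawn as stereocentres, each with a defined configuration.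

Each reaction energy is taken between the separate, relaxed molecules of the two sides; the energies are electronic, in the gas phase; the two levels differ in how the energy is computed, not in the structures: the geometries are those of B3LYP-D3(BJ)/def2-SVP. This step's reaction energy is -30.3 kcal/mol at B3LYP-D3(BJ)/def2-SVP and -22.8 kcal/mol at B3LYP-D3(BJ)/def2-TZVP, a shift of +7.5 kcal/mol. In this class, with 68 steps counted, the median shift is +6.8 kcal/mol, with eight of ten between +5.6 kcal/mol and +8.4 kcal/mol; this step, one of those counted, lies inside that span. Given a further step of the class, add 6.8 kcal/mol to the value at B3LYP-D3(BJ)/def2-SVP, and the result estimates that step's reaction energy at B3LYP-D3(BJ)/def2-TZVP, with a margin of 1.6 kcal/mol, as far as that span reaches from the median; such a margin covers the move from one level to the other and says nothing of the error left at the second. Applied to this step, the rule turns -30.3 kcal/mol into -23.5 kcal/mol (plus 6.8 kcal/mol), against -22.8 kcal/mol at B3LYP-D3(BJ)/def2-TZVP, a gap of 0.7 kcal/mol, inside the margin. For steps of this kind the more reliable ωB97M-V/def2-TZVP puts the reaction energy about 9 kcal/mol lower than B3LYP-D3(BJ)/def2-TZVP does, which would make it about -32 kcal/mol for this step.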